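The question: what barrier does the step `O[C@@H]1[CH2:4][C@@H:5]1[CH2:7][OH:8]>>O[C@H]([CH2:4][OH:8])[CH:5]=[CH2:7]` have, and what does its transition state look like?

The forecaster saw the two structures, the bonds that change, the level and the medium. It saw no number of the calculation. The drawn reactant is a three-membered carbon ring. One ring carbon bears a hydroxyl group, C4 is a ring methylene, and C5 carries the side chain C7 with its hydroxyl oxygen O8. In the drawn product, O8 sits on C4, and C5 and C7 are joined by a double bond, with C7 as the methylene end. The carbon that bears the other hydroxyl group stays bonded to both C4 and C5. So O8-C4 forms, C5-C4 breaks, O8-C7 breaks and C7-C5 rises to a double bond.

The forecaster pictured a hydroxyl group walking from C7 to C4. It pictured a displacement at C4 by O8 within the molecule, with the ring bond as the leaving electron pair. It reasoned that the electrons of that ring bond would become the double bond between C5 and C7. The forecaster thought the hydroxyl group on the third ring carbon would perturb the step only mildly. It reasoned that opening the ring should lower the barrier relative to an acyclic shift of the same kind. It argued that a neutral hydroxyl group would be a poor leaving group and a poor nucleophile. It concluded that the barrier would be high. The forecaster pictured O8 between C7 and C4 with both partial bonds stretched. It reasoned that C5-C4 would have to be substantially broken to make C4 receptive, and that O8-C4 would be slightly longer than O8-C7. It argued that the symmetric migration of oxygen would keep the transition state central.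

The first half of the question needs an energy scale. Energies are given in electronic energy at M06-2X/def2-TZVP//B3LYP-D3(BJ)/def2-SVP in the gas phase, unless something else is named, and a barrier is counted from the minimum at the reactant end of the path. With the saddle point and the minima on both sides kept as optimised at B3LYP-D3(BJ)/def2-SVP, the barrier in electronic energy above the minimum at the reactant end of the path in the gas phase comes to 74.5 kcal/mol at B3LYP-D3(BJ)/def2-SVP, 78.5 kcal/mol at ωB97M-V/def2-TZVP and 83.0 kcal/mol at M06-2X/def2-TZVP. The blind forecast of 52.0 kcal/mol for the barrier in electronic energy above the minimum at the reactant end of the path at M06-2X/def2-TZVP//B3LYP-D3(BJ)/def2-SVP in the gas phase was 31.0 kcal/mol too low. Over the whole step, the calculation arrives at a reaction energy in electronic energy between the minima at the two ends of the path at M06-2X/def2-TZVP//B3LYP-D3(BJ)/def2-SVP in the gas phase that comes to -5.5 kcal/mol.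

The second half of the question concerns the saddle point, where O8, C4, C5 and C7 form a ring of four atoms. The new bond between O8 and C4 is the place to begin. For this bond the calculation has O8-C4 at 1.40 Å at the product end of the path and O8-C4 at 1.95 Å at the transition state. The forecast of 2.12 Å for O8-C4 was 0.17 Å too long. Then comes the bond between O8 and C7. Here the two points of the path are O8-C7 at 1.42 Å at the reactant end of the path and O8-C7 at 1.56 Å at the transition state. The forecast of 2.02 Å for O8-C7 was 0.46 Å too long. The ring bond is the third distance to look at. The optimised structures give C5-C4 at 1.51 Å at the reactant end of the path and C5-C4 at 2.31 Å at the transition state.

Lengths are one measure of the change, and bond orders and charges are another. By bond order is meant the Wiberg bond order in the IAO basis, by charge the IAO charge, at B3LYP-D3(BJ)/def2-SVP. The ring methylene carries -0.29 e on C4 at the reactant end of the path against -0.12 e on C4 at the transition state. The neighbouring ring carbon has -0.12 e on C5 at the reactant end of the path against -0.35 e on C5 at the transition state. For the migrating oxygen the pair is -0.54 e on O8 at the reactant end of the path and -0.46 e on O8 at the transition state.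

The saddle point itself carries an O8-C4 bond order of 0.44, a C5-C4 bond order of 0.36 and an O8-C7 bond order of 0.74. Between the two carbons of the coming double bond there stands a C7-C5 bond order of 1.21. The bond order of O8-C7 at the transition state, 0.74, is larger than that of C5-C4, 0.36.

How far has each bond come? O8-C4 has made 44% of its change in bond order at the transition state. C5-C4 has made 63% of its change in bond order, and O8-C7 has made 24% of its change in bond order. C5-C4 is further along than O8-C7 at the transition state, and C5-C4 is further along than O8-C4 at the transition state. Along the path C5-C4 changes before O8-C7. The path runs in one stage. On average the three forming and breaking bonds stand at 44% of their change in bond order at the transition state. The blind forecast that the transition state would be central holds: the transition state is central.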